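How do the bonds change, and how high is the barrier, when the sulfenic acid `OSc1ccc(Br)cc1` meets the alkyne `C#CC`?

At the reactant end of the path, the two molecules carry the atoms labelled in this scheme: `C[C:6]#[CH:1].Brc1ccc([S:2][OH:9])cc1>>C[C:6](=[CH2:1])[S@@:2](c1ccc(Br)cc1)=[O:9]`. In the alkyne, C1 is the terminal carbon and holds its own hydrogen, C6 is the internal carbon and holds the methyl group, and C1-C6 is drawn as a triple bond. In the sulfenic acid, S2 holds the bromophenyl ring and O9, and O9 holds H9. The step drawn here, read from left to right, is a syn addition of a sulfenic acid to an alkyne over five centres, giving the vinyl sulfoxide.

The drawing asks for three changes in bonds. H9 leaves O9, so O9-H9 breaks. H9 arrives at C1, so C1-H9 forms. S2 attaches to C6, so C6-S2 forms. C1-C6 is drawn as a double bond in `[CH2:1]=[C:6](C)[S@:2](=[O:9])c1ccc(Br)cc1`, where C1 holds two hydrogens and C6 holds the methyl group and S2. S2 keeps the ring and O9, now as a sulfoxide, with S2-O9 going from a single to a double bond in the drawing. The drawing fixes which carbon takes what: hydrogen goes to the terminal carbon, sulfur to the internal one.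

Two conventions apply from here on. What follows is electronic energy at B3LYP-D3(BJ)/def2-SVP in the gas phase, with each barrier counted from the complex of the two partners, wherever nothing else is named. The bond orders are of Wiberg's kind, in the IAO basis.

The bonds to watch are C1-H9, C6-S2 and O9-H9, each with its length and its bond order. 3% into the stretch of the path in which the bonds change, the electronic energy at B3LYP-D3(BJ)/def2-SVP in the gas phase stands at 6.7 kcal/mol above the complex of the two partners; C1-H9 is 1.83 Å long (bond order 0.08), C6-S2 is 2.79 Å long (0.06), O9-H9 is 0.99 Å long (0.77).

Where does the transition state lie? The transition state comes at 44% of the stretch of the path in which the bonds change. In bond orders, the three forming and breaking bonds have made 41% of their change in bond order at the transition state, on average: by that measure (under 40% early, over 60% late) it is central; where it lies on the way, in per cent of the stretch, is another measure. The climb to this saddle point comes to a 17.1 kcal/mol barrier above the complex of the two partners, in electronic energy at B3LYP-D3(BJ)/def2-SVP in the gas phase. On the same geometry the calculation also gives a 21.0 kcal/mol barrier above the complex of the two partners, in electronic energy at ωB97M-V/def2-TZVP//B3LYP-D3(BJ)/def2-SVP in the gas phase.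

H9 is the atom shared by O9-H9 and C1-H9, and C6-S2 involves neither of these bonds. Do the three bonds change together or one after the other? At the transition state, C1-H9, C6-S2 and O9-H9 are about equally far along. Along the path O9-H9 and C1-H9 change together. C1-H9 reaches half of its change at 46% of the stretch of the path in which the bonds change, O9-H9 reaches half of its change at 46% of that stretch, and C6-S2 reaches half of its change at 50% of that stretch. The path has a single stage.

Now take C1-H9, C6-S2 and O9-H9 once more. 100% into the stretch of the path in which the bonds change, the electronic energy at B3LYP-D3(BJ)/def2-SVP in the gas phase stands at 9.7 kcal/mol below the complex of the two partners; C1-H9 is 1.10 Å long (bond order 0.90), C6-S2 is 2.00 Å long (0.75), O9-H9 is 2.02 Å long (0.04). The path goes on beyond the point at 100% of that stretch: the energy there is still 4.4 kcal/mol above the minimum at the product end of the path. The step has a reaction energy that comes to -14.1 kcal/mol between the minima at the two ends of the path, in electronic energy at B3LYP-D3(BJ)/def2-SVP in the gas phase.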